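`CC/[CH:8]=[CH:7]/[CH:1]=[CH2:2].N#C[C:4]#[CH:6]>>CC[C@@H:8]1[CH:7]=[CH:1][CH2:2][CH:6]=[C:4]1C#N`

`F/[CH:8]=[CH:7]/[CH:1]=[CH2:2].N#C[C:4]#[CH:6]>>N#C[C:4]1=[CH:6][CH2:2][CH:1]=[CH:7][C@H:8]1F`

As drawn, from left to right, either reaction is a Diels-Alder reaction with an alkyne as the dienophile.

Same in both: the alkyne, whose C4 carries a cyano group and whose C6 carries a hydrogen, and the diene chain C2, C1, C7, C8, with its methylene end at C2. Two bonds form, C2-C6 and C8-C4, and as drawn nothing breaks. The rest is a reshuffle of the pi bonds: C2-C1 drops to a single bond, C7-C8 drops to a single bond, C1-C7 rises to a double bond, and C6-C4 goes from a triple to a double bond. One group differs, the substituent on C8. The ethyl member has an ethyl group there, the fluoro member a fluorine atom. The changed group therefore sits directly on an end of the diene, an atom that gains a bond. Each product is a six-membered carbon ring running C8, C7, C1, C2, C6, C4, with double bonds at C1-C7 and C6-C4 and a methylene at C2. In it, C8 is a saturated ring carbon holding its group and one hydrogen, right next to C4 and the cyano group.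

Two barriers that lie 1.0 kcal/mol or less apart count as too close to call; electronic energy and the level B3LYP-D3(BJ)/def2-SVP apply to every barrier here; no structure is optimised anew in the solvent model: the geometries are the gas-phase ones; for either member a barrier is the height above the separated molecules.

The ethyl member's barrier stands at 10.2 kcal/mol and the fluoro member's at 12.9 kcal/mol in the gas phase: the ethyl member has the lower barrier, by 2.7 kcal/mol.

The ethyl member comes to a barrier of 9.9 kcal/mol in a conductor-like polarizable continuum model of acetonitrile, the fluoro member to one of 11.5 kcal/mol: the two lie 1.6 kcal/mol apart, and the ethyl member has the lower barrier.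

From the gas phase to the conductor-like model of acetonitrile the ethyl member's barrier moves by -0.3 kcal/mol and the fluoro member's by -1.4 kcal/mol; with its sign, as the fluoro member's barrier less the ethyl member's, the gap reads +2.7 kcal/mol and then +1.6 kcal/mol: a move of 1.1 kcal/mol.

Over 195 counted pairs, made of 214 reactions of this class, the median size of a barrier's move is 0.7 kcal/mol, that of a gap's move 0.5 kcal/mol; 0.9 kcal/mol or less is the move of eight gaps in ten; of the 122 pairs with a called gap in the gas phase the order is the same in the conductor-like model of acetonitrile for 108, the other way round for none and too close to call for 14; the class's count takes in this pair too.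

As for a further pair of this class, the gap in the conductor-like model of acetonitrile is estimated as the gap in the gas phase, plus or minus 0.9 kcal/mol in eight cases of ten; against a gap's 0.5 kcal/mol, a barrier's own median move is 0.7 kcal/mol: more, but not twice as much; the 0.9 kcal/mol comes from the spread of the gaps' moves and says nothing of the error of the continuum model.

With 1.1 kcal/mol, the move of this pair's gap lies beyond the allowance of 0.9 kcal/mol; the pair's order holds: the ethyl member has the lower barrier in the gas phase and in the conductor-like model of acetonitrile.

How often such an estimate holds was counted on some computed cases of the class; for further cases it may hold less often.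

The gas-phase barriers are better taken from ωB97M-V/def2-TZVP, which on the same geometries gives 18.4 kcal/mol for the ethyl member and 19.7 kcal/mol for the fluoro member. In acetonitrile, by the same solvent shifts as above, they become 18.1 kcal/mol for the ethyl member and 18.3 kcal/mol for the fluoro member, so there the two barriers are too close to rank.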